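`C[C:5]1=[CH:7][CH:3]=[CH:9][C@@H:2]1[SiH3:8]`

You start from the bonds that have to be made and broken, Si8-C5 and Si8-C2, in this reaction: `C[C:5]1=[CH:7][CH:3]=[CH:9][C@@H:2]1[SiH3:8]>>C[C@@:5]1([SiH3:8])[CH:7]=[CH:3][CH:9]=[CH:2]1`. The step drawn here, read from left to right, is a [1,5]-sigmatropic shift of a silyl group around a cyclopentadiene ring.

What is the reactant? It is a five-membered carbon ring, and going round it you meet C5, C7, C3, C9 and C2, with C2 joined back to C5. Two double bonds stand in that ring: C5-C7 and C3-C9, with C7-C3 as the single bond between them. C2 is the saturated ring carbon. It bears one hydrogen and the silyl group, and that group is Si8 with its three hydrogens. C5 bears a methyl group and no hydrogen. C7, C3 and C9 each bear one hydrogen.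

What has to happen at silicon? Si8-C2 breaks and Si8-C5 forms, and the silyl group passes from C2 to its ring neighbour C5. The three hydrogens stay on Si8 in the drawn product.

And the carbon skeleton? Each of the four ring bonds on the path from C5 through C7, C3 and C9 to C2 changes its drawn order. C5-C7 drops to a single bond, and C3-C9 drops to a single bond. C7-C3 rises to a double bond, and C2-C9 rises to a double bond.

What is new in the product? C5 is now the saturated ring carbon, bearing the methyl group and the silyl group, and C2 now bears its hydrogen alone, with a double bond to C9.

Electronic energies in the gas phase, barriers from the reactant at its lowest located minimum; both levels on geometries from B3LYP-D3(BJ)/def2-SVP. This step's barrier is 15.3 kcal/mol at B3LYP-D3(BJ)/def2-SVP and 15.2 kcal/mol at B3LYP-D3(BJ)/def2-TZVP: it moves by -0.1 kcal/mol. The class's own record, 212 steps computed alike: a median move of -0.1 kcal/mol, eight of ten from -0.5 kcal/mol to +0.3 kcal/mol: this step lies inside that span. A small median move, -0.1 kcal/mol: on a next step of this class computed alike allow for 0.4 kcal/mol around the barrier at B3LYP-D3(BJ)/def2-SVP with the median added: so near the sum came to the barrier at B3LYP-D3(BJ)/def2-TZVP in eight of ten or more of these steps. For this step too the sum came within the allowance: 15.2 kcal/mol, 0.0 kcal/mol from its barrier at B3LYP-D3(BJ)/def2-TZVP.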